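Let us put the drawing on the board and read it slowly: `N#C[C:2]#[N+:10][N-:5][C:7]1=[C:6]([CH3:1])CCCC1>>N#C/[CH:2]=[N:10]/[N:5]=[C:7]1/CCCC[C:6]1=[CH2:1]`. On the left, C2 carries a cyano group and is triply bonded to N10, which has the formal positive charge. N10 is joined to N5, which has the formal negative charge. N5 is attached to C7, a ring carbon, and C7 is double bonded to its neighbour C6. C6 carries a methyl group, and that methyl carbon is C1, with H1 among its hydrogens. The ring itself is a six-membered carbocycle.

Now we compare the two sides. H1-C1 breaks and H1-C2 forms. C1-C6 rises to a double bond, C7-N5 rises to a double bond, C2-N10 drops from a triple to a double bond, and C6-C7 drops to a single bond.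

As drawn, from left to right, this step is a [1,6] shift of hydrogen from a methyl group, cis to the dipole on the far carbon of the vinyl group, to the nitrile carbon of an N-vinyl nitrile imine, giving an azine. This shift is one of two rival steps of this nitrile imine, and this calculation does not show it to beat the other, ring closure to a 4H-pyrazole.

We have some questions for this one saddle point. How high is it above the reactant? How far does that number move with the kind of energy we quote, and how far with the level and the medium?

The setting, unless another is named: electronic energy, ωB97M-V/def2-TZVP//B3LYP-D3(BJ)/def2-SVP, the gas phase, with a barrier measured from the reactant at its lowest located minimum. On that footing, the calculation places the saddle point at a barrier of 27.7 kcal/mol in electronic energy above the reactant at its lowest located minimum at ωB97M-V/def2-TZVP//B3LYP-D3(BJ)/def2-SVP in the gas phase.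

Let us walk through the kinds of energy in turn. With zero-point energy in the picture, we arrive at a barrier of 24.7 kcal/mol in electronic energy with zero-point energy above the reactant at its lowest located minimum at ωB97M-V/def2-TZVP//B3LYP-D3(BJ)/def2-SVP in the gas phase. Enthalpy is the next stop, with a barrier of 23.9 kcal/mol in enthalpy above the reactant at its lowest located minimum at ωB97M-V/def2-TZVP//B3LYP-D3(BJ)/def2-SVP in the gas phase. Then we reach a barrier of 26.1 kcal/mol in free energy (harmonic, 1 atm) above the reactant at its lowest located minimum at ωB97M-V/def2-TZVP//B3LYP-D3(BJ)/def2-SVP in the gas phase. Our treatment of the low modes brings us to a barrier of 25.8 kcal/mol in free energy (low modes after Grimme, 1 atm) above the reactant at its lowest located minimum at ωB97M-V/def2-TZVP//B3LYP-D3(BJ)/def2-SVP in the gas phase.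

The standard state of a free energy for a dissolved species is the fixed reference concentration at which that free energy is quoted. Changing the reference in this way, we write down a barrier of 26.1 kcal/mol in free energy (harmonic, 1 M) above the reactant at its lowest located minimum at ωB97M-V/def2-TZVP//B3LYP-D3(BJ)/def2-SVP in the gas phase. Its partner with the Grimme treatment is a barrier of 25.8 kcal/mol in free energy (low modes after Grimme, 1 M) above the reactant at its lowest located minimum at ωB97M-V/def2-TZVP//B3LYP-D3(BJ)/def2-SVP in the gas phase.

Next we keep the geometries and change only the level. Keeping the structures of the saddle point and of the minima on both sides as B3LYP-D3(BJ)/def2-SVP gave them, the barrier in electronic energy above the reactant at its lowest located minimum in the gas phase is 28.3 kcal/mol at B3LYP-D3(BJ)/def2-SVP, 28.9 kcal/mol at B3LYP/6-31G(d), 27.2 kcal/mol at B3LYP-D3(BJ)/6-31G(d), 28.3 kcal/mol at ωB97X-D/def2-TZVP and 27.7 kcal/mol at ωB97M-V/def2-TZVP. Taking the geometry's own level as the reference, in electronic energy in the gas phase, the change from B3LYP-D3(BJ)/def2-SVP to B3LYP/6-31G(d)//B3LYP-D3(BJ)/def2-SVP moves the barrier, counted from the reactant at its lowest located minimum, by 0.6 kcal/mol: the two values count as about the same. Second, in electronic energy in the gas phase, the change from B3LYP-D3(BJ)/def2-SVP to B3LYP-D3(BJ)/6-31G(d)//B3LYP-D3(BJ)/def2-SVP lowers the barrier, counted from the reactant at its lowest located minimum, by 1.1 kcal/mol. Third, in electronic energy in the gas phase, the change from B3LYP-D3(BJ)/def2-SVP to ωB97X-D/def2-TZVP//B3LYP-D3(BJ)/def2-SVP moves the barrier, counted from the reactant at its lowest located minimum, by 0.0 kcal/mol: the two values count as about the same.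

Last, we swap the medium. For the first solvent, at B3LYP-D3(BJ)/def2-SVP, in electronic energy, a conductor-like polarizable continuum model of acetonitrile in place of the gas phase moves the barrier, counted from the reactant at its lowest located minimum, by 0.8 kcal/mol: the two values count as about the same, and at B3LYP-D3(BJ)/def2-SVP, in electronic energy, the SMD (solvation model based on density) continuum model of acetonitrile in place of the gas phase moves the barrier, counted from the reactant at its lowest located minimum, by 0.5 kcal/mol: the two values count as about the same. For the second solvent, at B3LYP-D3(BJ)/def2-SVP, in electronic energy, a conductor-like polarizable continuum model of toluene in place of the gas phase moves the barrier, counted from the reactant at its lowest located minimum, by 0.4 kcal/mol: the two values count as about the same, and at B3LYP-D3(BJ)/def2-SVP, in electronic energy, the SMD (solvation model based on density) continuum model of toluene in place of the gas phase moves the barrier, counted from the reactant at its lowest located minimum, by 0.4 kcal/mol: the two values count as about the same.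

Where does the step lead? The step ends with a reaction energy that comes to -20.0 kcal/mol in electronic energy between the minima at the two ends of the path at B3LYP-D3(BJ)/def2-SVP in the gas phase. We also write down a reaction energy that comes to -28.6 kcal/mol in electronic energy between the minima at the two ends of the path at ωB97M-V/def2-TZVP//B3LYP-D3(BJ)/def2-SVP in the gas phase.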